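`O[C@@H]1[C@H](OCC(O)=O)[C@@H]([C@H]([O:5][C@H:4]2[CH2:1][CH2:2][CH2:7][CH2:3][C@H:8]2[O:6][C@H]2[C@H]([C@@H](O)[C@@H]([C@@H](O2)C)O)O)O[C@H]1CO)O`

This molecule is built around a cyclohexane ring, and a sugar ring hangs from each of its neighbouring carbons C8 and C4 through an oxygen bridge. Here is the drawing: `O[C@@H]1[C@H](OCC(O)=O)[C@@H]([C@H]([O:5][C@H:4]2[CH2:1][CH2:2][CH2:7][CH2:3][C@H:8]2[O:6][C@H]2[C@H]([C@@H](O)[C@@H]([C@@H](O2)C)O)O)O[C@H]1CO)O`. The atoms that move are C8, C3, C7, C2, C1 and C4, the carbons of the central ring. The step is a cyclohexane ring moving out of its chair. O6 carries the sugar with the methyl group, while O5 carries the sugar with the hydroxymethyl arm and the acid side chain. OrbMol v2 (a neural network potential) supplied the energies and geometries. O6 on C8 is equatorial and O5 on C4 is axial in the starting chair.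

The forecaster looked at the plain methylenes C3, C7, C2 and C1 and took unsubstituted cyclohexane as the baseline for both the crest and the twist-boat. The oxygens were expected to change that baseline only modestly: axial O5 lost its gauche contacts and syn-axial hydrogens on leaving the chair, which repaid a little strain, but an oxygen was a small axial group, and the relief was worth little at the end point and even less at the crest. The crest demanded eclipsing around part of the ring, and involving the C8-C4 bond pushed the two bulky oxygens toward eclipsing at a cost. The forecaster reasoned that the path could place the flattening among the methylenes instead, and therefore anticipated little net change in the barrier. In the gas phase the two sugars were pictured as stacked and linked by hydrogen bonds between hydroxyls and ring oxygens. Twisting altered the O5-C4-C8-O6 dihedral only moderately, so most contacts were judged to survive, though some weakened. That loss offset part of the strain relief and left the twist-boat, in the forecaster's estimate, slightly below the parent value.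

The measure is gas-phase electronic energy, from the first minimum, where nothing else is named. The path crosses a saddle point 10.6 kcal/mol above the start in electronic energy. One starting conformer stands behind the barrier. The guess for the barrier in electronic energy, 10.5 kcal/mol, ended up 0.1 kcal/mol too low. The same crossing carries a free energy barrier of 10.6 kcal/mol at 298 K (low modes after Grimme). A chair lies at the start and a twist-boat at the end. The ring's puckering amplitude moves from 0.56 Å through 0.56 Å at the saddle point to 0.76 Å. The end lies 6.4 kcal/mol above the start in electronic energy. On the end minus the start in electronic energy the forecaster said 5.0 kcal/mol, which is 1.4 kcal/mol too low. In free energy at 298 K, end minus start is 6.4 kcal/mol. The potential mimics ωB97M-V/def2-TZVPD. Both sugars stay attached at C8 and C4 throughout, and every bond in the drawing survives the step. From the twist-boat the ring faces 4.2 kcal/mol in electronic energy for the reverse step. The inverted chair lies beyond this step and was not computed. A chair with an axial group need not be the lower of the ring's two chairs.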